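Look at what sits around the reacting atoms in this step: `CCC[C:1](=[O:4])[N:2](C)[Si:6](C)(C)C>>CCC/[C:1]([O:4][Si:6](C)(C)C)=[N:2]\C`. As drawn, from left to right, this step is a 1,3-shift of a silyl group from nitrogen to oxygen. What does the reactant carry? C1 is a carbonyl carbon: it holds O4 by a double bond, N2 by a single bond, and a propyl chain as its third group. N2 is an amide nitrogen with three single bonds, to C1, to a methyl group and to Si6. And Si6? Besides N2 it bears three methyl groups, a trimethylsilyl group as you see it drawn. O4, for its part, is bonded to C1 alone. Now, which bonds change between these labelled atoms? Si6-O4 forms and Si6-N2 breaks. N2-C1 rises to a double bond, and C1-O4 drops to a single bond. What is new on the right? O4 now bears the trimethylsilyl group and is singly bonded to C1, while N2 keeps one methyl group and its double bond to C1. The geometries come from B3LYP-D3(BJ)/def2-SVP; the barriers, electronic energies in the gas phase, count from the reactant at its lowest located minimum. Between B3LYP-D3(BJ)/def2-SVP and B3LYP-D3(BJ)/def2-TZVP this step's barrier moves by -0.9 kcal/mol: from 17.8 kcal/mol to 16.9 kcal/mol. Over 185 steps of the class, computed alike, that change has a median of -0.5 kcal/mol; its middle eight tenths run from -0.9 kcal/mol to -0.2 kcal/mol: this step lies at the lower edge of that span. An estimate for a next step of the class computed alike: its barrier at B3LYP-D3(BJ)/def2-SVP and the class's median on top, 0.4 kcal/mol either way, for the barrier at B3LYP-D3(BJ)/def2-TZVP; eight of ten or more of the counted steps bear that out. This step's own barriers, 17.8 kcal/mol at B3LYP-D3(BJ)/def2-SVP and 16.9 kcal/mol at B3LYP-D3(BJ)/def2-TZVP, differ by 0.9 kcal/mol; the class's median added gives a sum of 17.3 kcal/mol, 0.4 kcal/mol away: within the allowance. This step is one of the 185 steps counted.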